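Look at the reactant `[H]/[N:8]=[C:1]([C:10](=C)C)/[C:7](C)=[N:2]\[NH2:6]` and ask what sits on each reacting atom. C1 carries three things: the imine nitrogen N8, the isopropenyl carbon C10, and C7. C7 bears a methyl group and is doubly bonded to N2. N2 is joined to the terminal nitrogen N6, and N6 carries H6. Count round with me: H6, N6, N2, C7, C1, C10. That makes a ring of six atoms once H6 reaches across to C10.

Which bonds must change? C10-H6 forms, N6-H6 breaks, and C1-C10 breaks. The products are `[H]/[N:6]=[N:2]/[C:7](C)=[C:1]=[NH:8]` and propene, `C=[CH:10]C`. In the drawings N6-N2 rises to a double bond, C7-N2 drops to a single bond, and C1-C7 rises to a double bond.

What would you say about this with only the drawings before you? A forecaster who saw no number reasoned that the shifts run round one cyclic array, so it expected a single transition state and a path in one stage. The forecaster thought the bond from nitrogen to hydrogen weaker than the carbon-carbon bond, and it thought the hydrogen acidified by the neighbouring nitrogens. So N6-H6 should stretch before C10-H6 forms. The forecaster judged the reaction to be uphill, since it thought a carbon-carbon bond and a conjugated hydrazone were being traded for a cumulated unit plus propene. An uphill step of this kind should have its transition state shifted toward the products. The forecaster also reasoned that the developing cumulated unit and the long carbon-carbon bond would make the activation demanding, and it guessed a value for it.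

Now walk the path. Two conventions come beforehand: barriers are counted from the minimum at the reactant end of the path; unless something else is named they are given in electronic energy, in the gas phase, at B3LYP-D3(BJ)/def2-SVP, and the bond orders are of Wiberg's kind, in the IAO basis.

Where do the three atoms pairs stand near the start of the stretch? Watch the distance from H6 to C10 against the bond that H6 still has to N6: the calculation finds that at 4% of the stretch of the path in which the bonds change the electronic energy at B3LYP-D3(BJ)/def2-SVP in the gas phase is 19.4 kcal/mol above the minimum at the reactant end of the path, with C10-H6 at 1.94 Å (bond order 0.04), N6-H6 at 1.02 Å (0.85), C1-C10 at 1.73 Å (0.87).

Next, keep your eye on the hydrogen between its two partners and on the gap opening between C1 and C10. The calculation finds that at 50% of that stretch the energy is 62.3 kcal/mol, with C10-H6 at 1.19 Å (bond order 0.64), N6-H6 at 1.52 Å (0.25), C1-C10 at 2.13 Å (0.29).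

How high is the top of this path? The calculation gives a barrier of 62.9 kcal/mol in electronic energy above the minimum at the reactant end of the path at B3LYP-D3(BJ)/def2-SVP in the gas phase. With the energy taken again on the same geometries, it gives a barrier of 69.6 kcal/mol in electronic energy above the minimum at the reactant end of the path at ωB97M-V/def2-TZVP//B3LYP-D3(BJ)/def2-SVP in the gas phase. On the height: the blind forecast of 38.0 kcal/mol for the barrier in electronic energy above the minimum at the reactant end of the path at B3LYP-D3(BJ)/def2-SVP in the gas phase came out 24.9 kcal/mol too low.

And where on the path is that top? According to the calculation, the transition state lies at 46% of the stretch of the path in which the bonds change. On the position: the blind forecast that the transition state would be late holds: judged by how far the bond changes have come, the transition state is late.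

How is the hydrogen handed over? For the bond being given up, N6-H6 reaches half of its change at 42% of the stretch of the path in which the bonds change, and for the bond being made, C10-H6 reaches half of its change at 43% of that stretch. On the sequence: the blind forecast that N6-H6 would change before C10-H6 along the path does not hold: along the path N6-H6 and C10-H6 change together.

Finally, the shape of the whole path: the forecast that the path would run in one stage holds: along the path the bonds change in one stage.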